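In `CC[N:3]=[N+:5]=[N-:9].CCS(=O)(=O)[C:1]#[N:6]>>CCS(=O)(=O)[c:1]1[n:3](CC)[n:5][n:9][n:6]1`, the bonds that have to be made are N3-C1 and N9-N6; none has to be broken outright, and C1-N6, N3-N5 and N5-N9 are the multiple bonds that give up order. The step drawn here, read from left to right, is a 1,3-dipolar cycloaddition of an organic azide to a cyano group. The azide is ethyl azide, a chain of three nitrogen atoms. N3 carries the ethyl group and is bonded to N5, the middle atom, which has the formal positive charge; N9, the other end of the chain, has the formal negative charge and bears no substituent. The other molecule is ethanesulfonyl cyanide. Its cyano group consists of C1 and N6, joined by a triple bond. C1 is attached to the sulfur atom of a sulfonyl group, which also bears two oxygen atoms and a second ethyl group, and N6 is the terminal atom. The product holds a new five-membered tetrazole ring of one carbon and four nitrogen atoms, in which C1 bears the sulfonyl group and N3, its ring neighbour, bears the ethyl group. The class here is one where two molecules meet at the saddle point; the barriers stand above the separated molecules, and B3LYP-D3(BJ)/def2-SVP, gas phase, supplied energies, geometries and harmonic frequencies. Vibrations keep half a quantum each even at absolute zero: the zero-point energy; its change on the way to the saddle point goes into the barrier. The correction of +1.2 kcal/mol carries this step's electronic barrier, 4.3 kcal/mol, to the barrier with zero-point energy, 5.5 kcal/mol. Counted over 31 of the class's steps, the correction has a median of +0.9 kcal/mol; the middle four fifths reach from +0.7 kcal/mol to +1.1 kcal/mol; the step told here lies over that range. For a further step of the class: its electronic barrier plus 0.9 kcal/mol, margin 0.2 kcal/mol: enough in at least four of five counted steps. Tried on this step: 4.3 kcal/mol and 0.9 kcal/mol add up to 5.2 kcal/mol; the calculation gives 5.5 kcal/mol: 0.3 kcal/mol off, outside the margin. B3LYP-D3(BJ)/def2-SVP puts this step's electronic barrier too low: on the same geometries ωB97M-V/def2-TZVP gives 13.4 kcal/mol.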